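I start with what is drawn: `C/[CH:9]=[CH:3]/[CH:8]=[CH:4]\[C:6](OC(F)(F)F)=[C:5]=O>>C[C@@H:9]1[CH:3]=[CH:8][CH:4]=[C:6](OC(F)(F)F)[C:5]1=O`. The atoms that take part in the new bond are C5 and C9, so I read their surroundings. The methyl group sits on C9, which also carries one hydrogen. C9 is double-bonded to C3. C3 is singly bonded to C8, and C8 is double-bonded to C4. C4 is singly bonded to C6. C6 is next to C5, and it carries the trifluoromethoxy group through the oxygen. C5 is the middle carbon of the ketene unit, with one double bond to C6 and one to its own oxygen. It carries no hydrogen.

Now the right-hand side. The product holds a six-membered ring. Going round it, I read C5, C6, C4, C8, C3 and C9. The methyl group is still on C9. The trifluoromethoxy group is still on C6. C5 is now a ketone carbon.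

I count the changes. One new bond forms, and that is C5-C9. C4-C6 rises to a double bond. C3-C8 rises to a double bond. C5-C6 drops to a single bond. C4-C8 drops to a single bond. C3-C9 drops to a single bond.

The step drawn here, read from left to right, is a six-electron ring closure of a dienylketene to a cyclohexa-2,4-dienone.

I need my conventions now. Barriers are counted from the minimum at the reactant end of the path; unless something else is named they are given in electronic energy, in the gas phase, at B3LYP-D3(BJ)/def2-SVP. By bond order is meant the Wiberg bond order in the IAO basis, by charge the IAO charge.

I follow the path from the reactant end, and the atoms I watch are C5 and C9. At 1% of the stretch of the path in which the bonds change the electronic energy at B3LYP-D3(BJ)/def2-SVP in the gas phase is 0.8 kcal/mol above the minimum at the reactant end of the path, with C5-C9 at 2.58 Å (bond order 0.09).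

How high is the barrier? The calculation finds a barrier of 1.6 kcal/mol in electronic energy above the minimum at the reactant end of the path at B3LYP-D3(BJ)/def2-SVP in the gas phase. Right beside it I put a barrier of 4.4 kcal/mol in electronic energy above the minimum at the reactant end of the path at ωB97M-V/def2-TZVP//B3LYP-D3(BJ)/def2-SVP in the gas phase.

Where does the transition state lie? The transition state comes at 30% of the stretch of the path in which the bonds change.

I go back to C5 and C9 at that place. At 30% of the stretch of the path in which the bonds change the electronic energy at B3LYP-D3(BJ)/def2-SVP in the gas phase is 1.6 kcal/mol above the minimum at the reactant end of the path, with C5-C9 at 2.33 Å (bond order 0.21).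

At 30% of that stretch the path is not yet at its end: the energy there lies 36.4 kcal/mol above the minimum at the product end of the path. The step as a whole has a -34.8 kcal/mol reaction energy in electronic energy between the minima at the two ends of the path at B3LYP-D3(BJ)/def2-SVP in the gas phase.

How far has the bond change come at the transition state? Judged by how far the bond change has come at the transition state, 18% (under 40% early, over 60% late), the transition state is early; the per cent of the stretch says where it lies on the way, which is another measure.

And where does the new bond reach its midpoint? C5-C9 is half changed at 55% of the stretch of the path in which the bonds change.

The path runs in one stage.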